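Student: How high is the barrier for moving the methoxy oxygen in `C/C=C(/N)C(=O)OC` over to the alkene carbon, and how close could one get to it from the drawing alone?

Let us begin with what the forecaster could see. It had the two structures, `C[O:2][C:3](=[O:4])/[C:5](N)=[CH:6]\C` and `C[O:2][C@H:6](C)[C:5](N)=[C:3]=[O:4]`, the list of bonds that change, and the method that would be applied. It had no energy, no length and no bond order from the calculation.

The drawing itself says this. O2 carries a methyl group and is bonded to C3, the carbon of the ester group. C3 is bonded to C5, which bears the amino group, and C5 is doubly bonded to C6, which bears a methyl group. In the step C3-O2 breaks and C6-O2 forms. The reacting atoms O2, C3, C5 and C6 make a ring of four atoms at the transition state.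

Now the reasoning. The forecaster reasoned that the oxygen would have to be partly detached from a carbon that holds it strongly. It thought that a four-membered arrangement could not give good overlap to the forming bond. The forecaster judged that the amino group should stabilize the starting ester through conjugation, and it expected this conjugation to be lost in the product. It therefore expected an energetically costly step with a very high barrier. The forecaster inferred that the transition state should look like the product. It expected the breaking bond to be strongly stretched, and it guessed that the forming bond would be slightly the shorter of the two.

What does the calculation give for the geometry? The saddle point shows 1.91 Å for C6-O2 and 1.63 Å for C3-O2 at the transition state. For reference, the path begins with C3-O2 measuring 1.34 Å at the reactant end of the path and finishes with C6-O2 measuring 1.42 Å at the product end of the path. The saddle point carries a single imaginary frequency of 654i cm-1.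

To ask how far each bond has changed we need a convention: the bond orders are of Wiberg's kind, in the IAO basis and the charges are IAO charges, at B3LYP-D3(BJ)/def2-SVP. By that count, C6-O2 has made 46% of its change in bond order at the transition state, and C3-O2 has made 45% of its change in bond order. As for the course of the path, along the path C6-O2 and C3-O2 change together.

Now the energies, and again a convention comes before them: unless something else is named, an energy here is an electronic energy at ωB97M-V/def2-TZVP on geometries from B3LYP-D3(BJ)/def2-SVP in the gas phase, and a barrier is counted from the minimum at the reactant end of the path. The calculation gives a 71.1 kcal/mol barrier in electronic energy above the minimum at the reactant end of the path at ωB97M-V/def2-TZVP//B3LYP-D3(BJ)/def2-SVP in the gas phase. For the whole step it gives a reaction energy of 31.1 kcal/mol in electronic energy between the minima at the two ends of the path at ωB97M-V/def2-TZVP//B3LYP-D3(BJ)/def2-SVP in the gas phase.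

That leaves the guesses, one at a time. On the height of the climb, the blind forecast of 60.0 kcal/mol for the barrier in electronic energy above the minimum at the reactant end of the path at ωB97M-V/def2-TZVP//B3LYP-D3(BJ)/def2-SVP in the gas phase came out 11.1 kcal/mol too low. On the forming bond, the blind forecast of 1.90 Å for C6-O2 at the transition state came out 0.01 Å too short, which counts as a hit. On the breaking bond, the forecast of 1.95 Å for C3-O2 came out 0.32 Å too long. On where the saddle point lies along the path, the blind forecast that the transition state would be late does not hold: the saddle point is central.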